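Take the step as drawn: `[c:7]1([O-:9])ccc(C(N)=O)c2c1[nH]c(Cc1ccccc1)n2.[CH3:1][Br:6]>>C(c1[nH]c2[c:7]([O:9][CH3:1])ccc(C(N)=O)c2n1)c1ccccc1.[Br-:6]`. What sits on the reacting atoms? O9 bears the formal negative charge and is bonded to the ring carbon C7. One neighbour of C7 is a ring-fusion carbon that carries the hydrogen-bearing nitrogen of the five-membered ring, and the amide group stands para to C7 on the six-membered ring. The other partner, the bromomethane, has C1 with three hydrogens and Br6. In the same step O9-C1 forms and C1-Br6 breaks.

In kind, the step is an SN2 attack on an alkyl halide by an aryloxide.

How high is the barrier of this step, and which of the possible numbers deserves that name? What kind of energy is meant, and what serves as the zero? A sceptic wants both answers before accepting any figure.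

A convention comes first: the scale is gas-phase electronic energy, from the separate molecules, save where noted. Behind both geometries and energies stands OrbMol v2 (a neural network potential). For the saddle point of this step, the computation yields a barrier of 4.7 kcal/mol above the separate molecules, in electronic energy. The barrier rests on one initial conformer.

Is a bare electronic energy all that has to be known? The soft vibrations need a word. In the treatment of low modes after Grimme, each vibration's entropy lies between that of a harmonic oscillator and that of a free rotor, the softer the vibration the closer to the rotor, while zero-point energy and enthalpy stay harmonic. On the scale of free energy (1 atm, 298 K, low modes after Grimme), the barrier counted from the separated molecules stands 11.5 kcal/mol higher than in electronic energy. The step then carries a barrier of 16.2 kcal/mol above the isolated molecules, in free energy.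

What about the zero itself? Two partners offer two of them. The electronic barrier is 8.3 kcal/mol higher from the two partners' complex than from the isolated molecules. On that second zero, the saddle point has a barrier of 13.0 kcal/mol above the two partners' complex, in electronic energy. The same zero also has its free-energy figure, a barrier of 14.7 kcal/mol above the partners' complex, in free energy. The potential mimics ωB97M-V in def2-TZVPD.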